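`COc1ccc[n:2][c:3]1[N:4]=[N+:8]=[N-:7]`

On the board we have one bond to make, N2-N7, and none to break: `COc1ccc[n:2][c:3]1[N:4]=[N+:8]=[N-:7]>>COc1ccc[n:2]2[c:3]1[n:4][n:8][n:7]2`. The step drawn here, read from left to right, is an azide-tetrazole ring closure.

Let us read the left side slowly. The six-membered ring carries one nitrogen, N2, and next to it the carbon C3. On C3 stands a chain of three nitrogens, N4, N8 and N7, with N7 at its free end. As drawn, N8 has a formal plus and N7 a formal minus. The other ring neighbour of C3 bears the methoxy group, and no bond to that group changes.

Now the right side. N7 is bonded to N2, so the free end of the chain has become part of a ring. N2 has three neighbours there where it had two, and N7 has two where it had one. No atom on the right carries a formal charge. The right side holds a five-membered ring, with four nitrogens and one carbon, fused to the six-membered ring.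

Two more bonds need a place on the board, C3-N4 and N8-N7, and each stands between the same atoms on both sides. To follow them and the new bond we need a convention: the bond orders are of Wiberg's kind, in the IAO basis and the charges are IAO charges. In the calculation the bond order of C3-N4 goes up and that of N8-N7 goes down.

So what is open? Where along the stretch in which the bonds change does the transition state lie? How far has N2-N7 come there? How high is the barrier from the reactant end, and where does the product end lie against the reactant end? Does the path run through a single stage or several? We leave all of these open and walk the path from the reactant end.

Heights come next on the board. Unless something else is named, an energy here is an electronic energy at B3LYP-D3(BJ)/def2-SVP in the gas phase, and a barrier is counted from the minimum at the reactant end of the path. The quantity to watch is the distance between N2 and N7, with the bond order of N2-N7 beside it and the energy alongside. 4% into the stretch of the path in which the bonds change, the electronic energy at B3LYP-D3(BJ)/def2-SVP in the gas phase stands at 13.3 kcal/mol above the minimum at the reactant end of the path; N2-N7 is 2.44 Å long (bond order 0.10).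

We keep our eye on the same two atoms and walk on toward the top of the climb. Where is that top? The transition state lies at 43% of the stretch of the path in which the bonds change. At that place we read the same distance, the same bond order and the energy once more. 43% into the stretch of the path in which the bonds change, the electronic energy at B3LYP-D3(BJ)/def2-SVP in the gas phase stands at 18.4 kcal/mol above the minimum at the reactant end of the path; N2-N7 is 2.03 Å long (bond order 0.40). At 43% of that stretch the path is not yet at its end: the energy there lies 21.3 kcal/mol above the minimum at the product end of the path. The calculation arrives at a -2.9 kcal/mol reaction energy in electronic energy between the minima at the two ends of the path at B3LYP-D3(BJ)/def2-SVP in the gas phase.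

How high is the climb from the reactant end? For that we have a barrier in electronic energy above the minimum at the reactant end of the path at B3LYP-D3(BJ)/def2-SVP in the gas phase that comes to 18.4 kcal/mol. Right beside it stands a barrier in electronic energy above the minimum at the reactant end of the path at ωB97M-V/def2-TZVP//B3LYP-D3(BJ)/def2-SVP in the gas phase that comes to 18.8 kcal/mol.

Now the new bond itself: at which point of the stretch has N2-N7 covered half of its change? N2-N7 reaches half of its change at 60% of the stretch of the path in which the bonds change. And how does the transition state stand against the bond changes as a whole? Judged by how far the bond changes have come, the transition state is early. And the path as a whole, how many stages does it have? The path has a single stage.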